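Question: for the fragmentation `CC(NO)N[CH2:6][CH2:2][NH2:8]>>[NH2+:8]=[CH-:2].CC(NO)N[CH3:6]`, what would a reader of the structures alone forecast for the saddle point and the barrier, and how does each item stand against the calculation?

The forecaster could see the reactant `CC(NO)N[CH2:6][CH2:2][NH2:8]`, the two products `[CH-:2]=[NH2+:8]` and `[CH3:6]NC(C)NO`, and which bonds change. It could see no length, no bond order and no energy. The drawings say this much. In the reactant C6 and C2 are neighbours in the chain, H2 sits on C2, and N8 is the amino nitrogen on C2. In the products C6-C2 breaks, C2-H2 breaks and C6-H2 forms. C6 then belongs to a methyl group on the amine nitrogen of `[CH3:6]NC(C)NO`, while C2 is left in `[CH-:2]=[NH2+:8]` with one hydrogen and N8. The three reacting atoms C6, C2 and H2 make a ring of three at the transition state.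

From there the forecaster reasoned as follows. It pictured a hydrogen that would have to bridge the two carbons while the bond between them was stretched past its normal length. The forecaster saw nothing in the molecule that could help the electrons to reorganise. The small fragment was thought to gain only some support from the lone pair on its nitrogen. The forecaster judged that two sigma bonds would be given up for one new bond to hydrogen and a weakly bound fragment, so that the step should cost much energy. From that cost it inferred that the transition state should be late. The carbon-carbon bond was expected to be close to broken there, and the new bond to hydrogen was expected to be partly made. The bridging arrangement and the high-lying small fragment should, in the forecaster's view, make for a very high barrier.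

Now the calculation, geometry before energy. The saddle point shows 1.54 Å for C6-H2 and 1.18 Å for C2-H2 and 2.44 Å for C6-C2 at the transition state. For what comes next, the charges are IAO charges and the bond orders are of Wiberg's kind, in the IAO basis, at B3LYP-D3(BJ)/def2-SVP on the data set's geometries. The calculation gives a bond order of 0.47 for C6-C2 at the transition state, a bond order of 0.69 for C2-H2 and a bond order of 0.26 for C6-H2. On how far each has come: C6-C2 has made 53% of its change in bond order, and C6-H2 has made 27% of its change in bond order. For the bond from C2 to the migrating hydrogen, C2-H2 has made 27% of its change in bond order. Over the ring of three, on average the three forming and breaking bonds stand at 35% of their change in bond order. The bond to nitrogen takes part as well, and the calculation gives a bond order of 1.42 for C2-N8.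

For the energies a convention is needed: what follows is electronic energy at B3LYP-D3/TZVP in the gas phase wherever nothing else is named, with each barrier counted from the reactant as the data set optimised it on its own. Bond orders and charges are ours, at B3LYP-D3(BJ)/def2-SVP on the geometries of the RGD1 data set; the energies are that set's own, at B3LYP-D3/TZVP; the set assigned the saddle point to this reaction with a trained classifier, and it reports no path followed from it at a DFT level. The calculation gives a barrier of 75.5 kcal/mol in electronic energy at B3LYP-D3/TZVP in the gas phase (above the reactant as the data set optimised it on its own). Between the two sides it gives a reaction energy of 57.1 kcal/mol in electronic energy at B3LYP-D3/TZVP in the gas phase (between the molecules of the two sides, each as the data set optimised it on its own). For the way back it gives a reverse barrier of 18.4 kcal/mol in electronic energy at B3LYP-D3/TZVP in the gas phase (above the separate products, each as the data set optimised it on its own).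

The verdicts, item by item. On the breaking carbon-carbon bond: the blind forecast of 2.10 Å for C6-C2 at the transition state was 0.34 Å too short. On the new bond to hydrogen: the forecast of 1.35 Å for C6-H2 was 0.19 Å too short. On the place of the saddle point: the blind forecast that the transition state would be late does not hold: the transition state is early. On the height of the climb: the blind forecast of 85.0 kcal/mol for the barrier in electronic energy at B3LYP-D3/TZVP in the gas phase (above the reactant as the data set optimised it on its own) was 9.5 kcal/mol too high.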